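`CC(C)[C:3]#[N+:1][O-:9].CS/[CH:7]=[CH:2]/C`

An isopropyl group sits on C3 of the nitrile oxide `CC(C)[C:3]#[N+:1][O-:9]`, the carbon at one end of the C3-N1-O9 chain; N1 bears the formal positive charge and O9, at the other end, the formal negative charge. In the alkene `C/[CH:2]=[CH:7]/SC`, C7 carries a methylthio group through its sulfur and C2 carries a methyl group, and the two groups stand trans across the C7-C2 double bond. The reaction as drawn is `CC(C)[C:3]#[N+:1][O-:9].CS/[CH:7]=[CH:2]/C>>CS[C@H:7]1[C:3](C(C)C)=[N:1][O:9][C@@H:2]1C`. As drawn, from left to right, this step is a 1,3-dipolar cycloaddition of a nitrile oxide to an alkene. The product `CS[C@H:7]1[C:3](C(C)C)=[N:1][O:9][C@@H:2]1C` is a single neutral molecule with a five-membered ring made of C3, N1, O9, C2 and C7. Two bonds are new on the product side: C3-C7 forms between the isopropyl-bearing carbon and the sulfur-bearing carbon, and O9-C2 forms between the oxygen and the methyl-bearing carbon. C7-C2 drops to a single bond. C3-N1, drawn triple on the reactant side, is drawn double in the ring. No bond is drawn as broken. The formal charges on N1 and O9 are absent from the product. C7 and C2 are stereocentres as drawn, each with one hydrogen. All energies are electronic energies in the gas phase; reaction energies are differences between the separate, relaxed molecules of the two sides; both levels are run on one set of geometries, from B3LYP-D3(BJ)/def2-SVP. This step's reaction energy is -45.9 kcal/mol at M06-2X/def2-TZVP and -50.4 kcal/mol at ωB97M-V/def2-TZVP, a shift of -4.5 kcal/mol. Over 1,539 counted steps of this class, the shift has its median at -4.3 kcal/mol; -5.1 kcal/mol to -3.3 kcal/mol holds eight of ten; this step, one of those counted, lies inside that span. With a further step of this class in hand, take 4.3 kcal/mol off its reaction energy at M06-2X/def2-TZVP to estimate the one at ωB97M-V/def2-TZVP, allowing 1.0 kcal/mol, that span's farthest reach from its median; it is the shift's spread that the margin measures: how near either level comes to the true value is another matter. For this step the rule yields -45.9 kcal/mol less 4.3 kcal/mol, that is -50.2 kcal/mol; the calculation at ωB97M-V/def2-TZVP has -50.4 kcal/mol, a gap of 0.2 kcal/mol, inside the margin.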